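A: Here is the step as drawn: `C/[CH:2]=[CH:7]/[CH:5]=[CH:4]\[C:1](C1CC1)=[C:3]=O>>C[C@@H:2]1[CH:7]=[CH:5][CH:4]=[C:1](C2CC2)[C:3]1=O`. C2 carries a methyl group, and C7 is its neighbour in the chain. C1 carries a cyclopropyl group and stands next to C3, the ketene carbon that bears the oxygen.

B: Which bonds have to change between the two ends?

A: C3-C2 forms. C1-C4 and C5-C7 rise to a double bond each. C3-C1, C4-C5 and C7-C2 drop to a single bond each. The product, `C[C@@H]1C=CC=C(C2CC2)C1=O`, has a six-membered ring beside the cyclopropyl group.

B: What class of step is that?

A: The step drawn here, read from left to right, is a six-electron ring closure of a dienylketene to a cyclohexa-2,4-dienone.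

B: How high is its saddle point, and how many numbers can be quoted as that height? And where does the path end?

A: Take the height in one convention: unless something else is named, an energy here is an electronic energy at ωB97M-V/def2-TZVP on geometries from B3LYP-D3(BJ)/def2-SVP in the gas phase, and a barrier is counted from the reactant at its lowest located minimum. The climb for this closure comes to an 11.8 kcal/mol barrier in electronic energy above the reactant at its lowest located minimum at ωB97M-V/def2-TZVP//B3LYP-D3(BJ)/def2-SVP in the gas phase.

B: Keep those same geometries and change the level. What does each level give?

A: With the saddle point and the minima on both sides kept as optimised at B3LYP-D3(BJ)/def2-SVP, the barrier in electronic energy above the reactant at its lowest located minimum in the gas phase comes to 9.1 kcal/mol at B3LYP-D3(BJ)/def2-SVP, 10.9 kcal/mol at B3LYP/6-31G(d), 11.6 kcal/mol at M06-2X/6-311+G(d,p) and 11.8 kcal/mol at ωB97M-V/def2-TZVP.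

B: How far does each one stand from the level that supplied the geometries?

A: Taking one of them, set against B3LYP-D3(BJ)/def2-SVP, B3LYP/6-31G(d)//B3LYP-D3(BJ)/def2-SVP raises the barrier, counted from the reactant at its lowest located minimum, by 1.8 kcal/mol, both in electronic energy in the gas phase. Taking the other, set against B3LYP-D3(BJ)/def2-SVP, M06-2X/6-311+G(d,p)//B3LYP-D3(BJ)/def2-SVP raises the barrier, counted from the reactant at its lowest located minimum, by 2.5 kcal/mol, both in electronic energy in the gas phase.

B: Now the other end of the path. What does the product hold at C3 and C2?

A: C3 is a ring carbon with its oxygen, bonded to C2, and C2 still carries the methyl group.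

B: How much energy separates the two ends?

A: The closure shows a -30.5 kcal/mol reaction energy in electronic energy between the minima at the two ends of the path at B3LYP-D3(BJ)/def2-SVP in the gas phase. The step shows a -30.0 kcal/mol reaction energy in electronic energy between the minima at the two ends of the path at ωB97M-V/def2-TZVP//B3LYP-D3(BJ)/def2-SVP in the gas phase.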